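`C[C:5]1=[C:9](CC#N)[CH2:3][C:8](=[O:2])[CH2:4]1`

Two methylene groups, C3 and C4, flank the carbonyl carbon C8 in `C[C:5]1=[C:9](CC#N)[CH2:3][C:8](=[O:2])[CH2:4]1>>C[C:5]([C:9](CC#N)=[CH2:3])=[CH2:4].[C-:8]#[O+:2]`. The step drawn here, read from left to right, is a cheletropic loss of carbon monoxide from a cyclic ketone to a diene. The reactant, `C[C:5]1=[C:9](CC#N)[CH2:3][C:8](=[O:2])[CH2:4]1`, is a five-membered cyclic ketone with one carbon-carbon double bond in the ring. C3 is bonded to C9 and C4 to C5, and a double bond joins C9 to C5. C9 bears a cyanomethyl group, whose methylene carbon links the cyano group to the ring, and C5 bears a methyl group. On the right stand two molecules: the open-chain diene `[CH2:4]=[C:5](C)[C:9](=[CH2:3])CC#N` and carbon monoxide, `[C-:8]#[O+:2]`. C3-C8 and C4-C8 break, which removes C8 and O2 from the ring as one molecule. No new bond joins two atoms that are unbonded on the left. C3-C9 rises to a double bond, C5-C4 rises to a double bond, and C9-C5 drops to a single bond. C8-O2, drawn double in the ketone, is drawn triple in carbon monoxide, where C8 carries a formal negative charge and O2 a formal positive charge. In the diene, C3 and C4 are the two methylene ends, and C9 and C5 are the inner carbons. The two levels differ in how the energy is computed, not in the structures: the geometries are those of B3LYP-D3(BJ)/def2-SVP; by reaction energy is meant the difference between the separate, relaxed molecules of the two sides; the energies are electronic, in the gas phase. This step's reaction energy is 30.8 kcal/mol at B3LYP-D3(BJ)/def2-SVP and 24.4 kcal/mol at B3LYP-D3(BJ)/def2-TZVP; the shift is -6.4 kcal/mol. For this class (454 counted steps), the median shift is -6.3 kcal/mol and eight of ten fall between -6.9 kcal/mol and -5.6 kcal/mol; among those counted, this step lies inside that span. With a further step of this class in hand, the class's rule gives that step's reaction energy at B3LYP-D3(BJ)/def2-TZVP as the one at B3LYP-D3(BJ)/def2-SVP less 6.3 kcal/mol, allowing 0.7 kcal/mol, that span's farthest reach from its median; what the margin covers is the shift's spread among the counted steps, not the error of either level. For this step the rule yields 30.8 kcal/mol less 6.3 kcal/mol, that is 24.5 kcal/mol, where B3LYP-D3(BJ)/def2-TZVP gives 24.4 kcal/mol; the difference, 0.1 kcal/mol, is inside the margin.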